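For the step `C(CC[N:2](C1(CCC1)C)Cc1n(C)c2cc3OCCc4c(c(C(O)=O)c([nH]c4-c3cc2c1)=O)O)[CH2:1][Br:6]>>O=C(c1c(=O)[nH]c2c(CCOc3cc4c(cc(n4C)C[N+:2]4(C5(C)CCC5)CCC[CH2:1]4)cc-23)c1O)O.[Br-:6]`, how large is the barrier, and how long are N2-C1 and C1-Br6 at the saddle?

The forecaster thought of charge separation on seeing these structures: two neutral centres would become a cation and an anion, with nothing around them to stabilise the charges. It expected that separation to raise the barrier. It also expected a late transition state, with much of the charge transfer to bromine done.

The reaction is a cyclisation in which an amine expels bromide from its own chain.

The forecaster reasoned that a five-membered closure could not reach a collinear approach. That bend should cost some energy. The groups on the nitrogen were expected to press against the forming ring. Against these costs, the forecaster argued that a tertiary alkyl amine should be a strong, polarisable donor. The large ring system was thought to polarise and stabilise the charge. The forecaster judged bromide a good leaving group that should lower the barrier. The forecaster combined these points into one guess for the barrier.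

For the geometry, the forecaster expected C1-Br6 to be stretched at the transition state, and it expected N2-C1 to be well developed while remaining longer than in the product.

Now the answer. For the energies, barriers start from the path's first minimum, in gas-phase electronic energy, save where noted. Both geometries and energies come from the neural network potential OrbMol v2.

The step comes with a reaction energy of 2.9 kcal/mol, between the two end minima, where the products stay together as an ion pair. Its climb comes out as a 27.6 kcal/mol barrier. The blind forecast of 23.0 kcal/mol for the barrier turned out 4.6 kcal/mol too low. The barrier rests on one starting conformer.

The geometry comes next, beginning with the bond that breaks. In the reactant, the calculation returns a C1-Br6 length of 1.95 Å in the path's first minimum. For the saddle point, bond orders are of Wiberg's kind, computed with GFN2-xTB. The computed saddle point has C1-Br6 with a bond order of 0.53 at the saddle point, with C1-Br6 at 2.52 Å in the transition state. The forecast of 2.55 Å for C1-Br6 ended up 0.03 Å too long.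

Then comes the bond that closes the ring. The product has an N2-C1 length of 1.53 Å at the path's product end. The computed saddle point has N2-C1 with a bond order of 0.33 at the transition state, with an N2-C1 length of 2.04 Å at the saddle point. The guess of 2.02 Å for N2-C1 ended up 0.02 Å too short. The potential was trained to match ωB97M-V in def2-TZVPD. The reaction energy is uphill only because nothing solvates the ions in the gas phase: in a polar solvent such a ring closure runs downhill, to the ammonium salt.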